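I start with what is drawn. The first molecule is `CC(=O)[C:2]#[N+:5][O-:4]`. An acetyl group sits on C2. C2 is triply bonded to N5, N5 carries a formal positive charge, and O4 at the end carries the negative one. The second molecule is `CN(C)C(=O)[CH:7]=[CH2:6]`. C6 is a plain methylene end. C7 bears one hydrogen and the dimethylamide group.

Now the product, `CC(=O)[C:2]1=[N:5][O:4][C@H:7](C(=O)N(C)C)[CH2:6]1`. I read its ring atom by atom: C2, N5, O4, C7, C6, and back to C2. That is a five-membered ring as drawn. The acetyl group is still on C2 and the dimethylamide group is still on C7, which is now a stereocentre next to O4.

What has to change? C2-C6 forms. O4-C7 forms. Those are the two new bonds. C2-N5 drops to a double bond. C6-C7 drops to a single bond. At the saddle point the reacting atoms form a ring of five atoms.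

The saddle point and the minima on both sides were optimised at B3LYP-D3(BJ)/def2-SVP. Every other level here is a single point on those structures. I commit to that frame.

My questions are these. How high is the barrier at the geometry's own level? What does a change of level do to it? Which way does each shift go, and by how much?

I need a convention before any energy: what follows is electronic energy at B3LYP-D3(BJ)/def2-SVP in the gas phase wherever nothing else is named, with each barrier counted from the separated molecules.

Shifts come before barriers. I keep the basis set and take the other dispersion-corrected level: in electronic energy in the gas phase, the change from B3LYP-D3(BJ)/def2-SVP to PBE0-D3(BJ)/def2-SVP//B3LYP-D3(BJ)/def2-SVP moves the barrier, counted from the separated molecules, by 0.4 kcal/mol, which counts as about the same.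

Next I take that partner with its other basis set: in electronic energy in the gas phase, the change from B3LYP-D3(BJ)/def2-SVP to PBE0-D3(BJ)/def2-TZVP//B3LYP-D3(BJ)/def2-SVP raises the barrier, counted from the separated molecules, by 2.6 kcal/mol.

One level is left, and for it in electronic energy in the gas phase, the change from B3LYP-D3(BJ)/def2-SVP to M06-2X/def2-TZVP//B3LYP-D3(BJ)/def2-SVP raises the barrier, counted from the separated molecules, by 7.4 kcal/mol.

Now the barriers themselves, in the same order. For the geometry's own level the calculation finds a barrier of 3.5 kcal/mol in electronic energy above the separated molecules at B3LYP-D3(BJ)/def2-SVP in the gas phase.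

The first single point yields a barrier of 3.8 kcal/mol in electronic energy above the separated molecules at PBE0-D3(BJ)/def2-SVP//B3LYP-D3(BJ)/def2-SVP in the gas phase.

The second comes out as a barrier of 6.1 kcal/mol in electronic energy above the separated molecules at PBE0-D3(BJ)/def2-TZVP//B3LYP-D3(BJ)/def2-SVP in the gas phase.

The third is a barrier of 10.9 kcal/mol in electronic energy above the separated molecules at M06-2X/def2-TZVP//B3LYP-D3(BJ)/def2-SVP in the gas phase.

What of the reaction energy of this ring closure? I go through the levels once again. The geometry's own level has a -48.6 kcal/mol reaction energy in electronic energy between the separate, relaxed molecules of the two sides at B3LYP-D3(BJ)/def2-SVP in the gas phase.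

Then I note a -55.4 kcal/mol reaction energy in electronic energy between the separate, relaxed molecules of the two sides at PBE0-D3(BJ)/def2-SVP//B3LYP-D3(BJ)/def2-SVP in the gas phase.

After it stands a -52.2 kcal/mol reaction energy in electronic energy between the separate, relaxed molecules of the two sides at PBE0-D3(BJ)/def2-TZVP//B3LYP-D3(BJ)/def2-SVP in the gas phase.

The remaining single point has a -52.2 kcal/mol reaction energy in electronic energy between the separate, relaxed molecules of the two sides at M06-2X/def2-TZVP//B3LYP-D3(BJ)/def2-SVP in the gas phase.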